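Read the groups off the drawing: `Clc1cccc(/[CH:5]=[CH:9]\[O:2][CH2:4][C:6]#[CH:3])c1>>Clc1cccc([C@H:5]([CH:3]=[C:6]=[CH2:4])[CH:9]=[O:2])c1`. The reacting atom C5 carries an aryl ring, with the chlorine meta to the attachment at C5, and the reacting atom C9 carries the oxygen O2. As drawn, from left to right, this step is a propargyl Claisen-type [3,3]-sigmatropic rearrangement to an allene.

Now the atoms one at a time, on the left-hand side. C5 and C9 are the two carbons of a double bond, and each bears one hydrogen. The aryl ring and O2 stand cis across that double bond as drawn. O2 links C9 to C4, a methylene carbon with two hydrogens. C4 is bonded to C6, which bears no hydrogen, and C6 is joined to C3 by a triple bond. C3 is the alkyne end and bears one hydrogen. The chain therefore runs C5, C9, O2, C4, C6, C3, with the alkene at one end, the alkyne at the other, and O2 and C4 between them. At the saddle point these six reacting atoms form a ring. The chlorine and the aryl carbons stay outside that ring, and none of their bonds changes.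

One bond forms and one breaks. C5-C3 forms, joining the aryl-bearing carbon to the alkyne end. O2-C4 breaks, and that cuts the ether link. The other four bonds stay in place and change order. C9-O2 rises to a double bond, and C4-C6 rises to a double bond. C5-C9 drops to a single bond, and C6-C3 drops from triple to double.

New in the product is an aldehyde group at C9 and an allene running C3, C6, C4, which ends in a methylene at C4. C5 now bears hydrogen, the aryl ring, the aldehyde carbon and the allene end C3, and it is drawn as a single stereocentre.

In this class one molecule passes through the saddle point; level, geometries and harmonic frequencies: B3LYP-D3(BJ)/def2-SVP; an ideal gas, 298.15 K, 1 atm; barriers count from the reactant at its lowest located minimum. A Gibbs free energy of activation adds to the electronic barrier the changes in zero-point energy, thermal enthalpy and, times minus the temperature, entropy. In electronic energy 27.9 kcal/mol, in free energy 27.7 kcal/mol: this reaction's correction comes to -0.2 kcal/mol. In the 177 reactions counted for this class the median correction is -0.6 kcal/mol, four in five from -1.4 kcal/mol to +0.5 kcal/mol; here it lies inside that range. Taking 0.6 kcal/mol off the electronic barrier of each of these reactions gave the one in free energy to within 1.1 kcal/mol in at least four cases in five: the margin to keep. For this reaction the median correction gives 27.3 kcal/mol, the computed barrier 27.7 kcal/mol: a gap of 0.4 kcal/mol, inside the margin.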